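`[H]/N=[C:9](/C)[C:8](=O)[NH:5]O`

Look at the ring of four atoms at the saddle point: C9, C8, N5 and H5. All the bond changes of this step lie inside it. Which bonds are they? C9-H5 forms, N5-H5 breaks, C8-C9 breaks, and N5-C8 rises to a double bond. That makes one bond formed and two broken.

Now read the structures at both ends. You start from `[H]/N=[C:9](/C)[C:8](=O)[NH:5]O`. C9 carries a methyl group and a doubly bonded nitrogen with its hydrogen, and it is joined to C8. C8 carries a doubly bonded oxygen and N5, and N5 carries a hydroxyl group and H5. What comes out? Two molecules, `[H]/N=[CH:9]/C` and `O=[C:8]=[N:5]O`. Which atom takes up H5? C9 does, in the first of these. And where do C8 and N5 end up? They stay bonded to each other in the second.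

Where does the geometry come from? The saddle point and the minima on both sides were optimised at B3LYP-D3(BJ)/def2-SVP, and each of the other levels you meet today is a single point on those geometries. So here are the open questions. How high is the barrier, and how large is the reaction energy? And how far does each number differ from level to level?

Unless something else is named, an energy here is an electronic energy at B3LYP-D3(BJ)/def2-SVP in the gas phase, and a barrier is counted from the minimum at the reactant end of the path. For the level of the geometry, the calculation gives a 76.2 kcal/mol barrier in electronic energy above the minimum at the reactant end of the path at B3LYP-D3(BJ)/def2-SVP in the gas phase. The two ends of the path are separated by a 26.8 kcal/mol reaction energy in electronic energy between the minima at the two ends of the path at B3LYP-D3(BJ)/def2-SVP in the gas phase.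

Let us go through the other levels one name at a time. What does the saddle point come to at the first of them? You get a 75.9 kcal/mol barrier in electronic energy above the minimum at the reactant end of the path at B3LYP/def2-SVP//B3LYP-D3(BJ)/def2-SVP in the gas phase. The ends of the path, on the same geometries, are separated by a 24.5 kcal/mol reaction energy in electronic energy between the minima at the two ends of the path at B3LYP/def2-SVP//B3LYP-D3(BJ)/def2-SVP in the gas phase. And the shift? Set against B3LYP-D3(BJ)/def2-SVP, B3LYP/def2-SVP//B3LYP-D3(BJ)/def2-SVP moves the barrier, counted from the minimum at the reactant end of the path, by 0.3 kcal/mol, which counts as about the same, both in electronic energy in the gas phase.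

On to the next name. How high is the saddle point now? Write down an 80.7 kcal/mol barrier in electronic energy above the minimum at the reactant end of the path at M06-2X/def2-TZVP//B3LYP-D3(BJ)/def2-SVP in the gas phase. The ends of the path stand at a 27.2 kcal/mol reaction energy in electronic energy between the minima at the two ends of the path at M06-2X/def2-TZVP//B3LYP-D3(BJ)/def2-SVP in the gas phase. What is the shift this time? Set against B3LYP-D3(BJ)/def2-SVP, M06-2X/def2-TZVP//B3LYP-D3(BJ)/def2-SVP raises the barrier, counted from the minimum at the reactant end of the path, by 4.5 kcal/mol, both in electronic energy in the gas phase.

One name remains on your list. How high is the saddle point there? Note down an 80.1 kcal/mol barrier in electronic energy above the minimum at the reactant end of the path at ωB97M-V/def2-TZVP//B3LYP-D3(BJ)/def2-SVP in the gas phase. Between the ends of the path you find a 27.2 kcal/mol reaction energy in electronic energy between the minima at the two ends of the path at ωB97M-V/def2-TZVP//B3LYP-D3(BJ)/def2-SVP in the gas phase. And its shift? Set against B3LYP-D3(BJ)/def2-SVP, ωB97M-V/def2-TZVP//B3LYP-D3(BJ)/def2-SVP raises the barrier, counted from the minimum at the reactant end of the path, by 3.9 kcal/mol, both in electronic energy in the gas phase.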